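How high is the barrier here? I start with the drawing. `[C@H](NC(=O)c1ccc(nc1)N1CC[CH2:1][N:2]([C:4]([CH2:3][C@H:6](C)c2ccccc2)=[O:7])[CH2:5]C1)(C(N)=O)[C@@H](O)C` I read the moving part off it: C4-N2. What happens here is a rotation around the bond from carbon to nitrogen in a tertiary amide. C4 carries O7 and the methylene C3. C6, one atom further out, carries a methyl and a phenyl group. N2 sits in a seven-membered ring, between the ring methylenes C1 and C5. The far ring nitrogen carries a pyridine ring with an amide side chain. A neural network potential named OrbMol v2 gave energies and coordinates. A forecaster took a blind look at this step. It saw the structures, the kind of step and a remark on the starting form, and no number.

The forecaster took C4-N2 for the bond of an ordinary dialkyl amide and placed the cost of turning mainly in the lost overlap between the nitrogen lone pair and the carbonyl. It reasoned that the turn only swapped the nearly equivalent ring arms at N2, so the end points should lie close in energy, apart from the longer or shorter path to the distant nitrogen bearing the pyridine. It judged the branching at C6 to sit too far beyond the plain methylene C3 to add more than modest crowding to the planar form, and it thought the twist would relieve a little of that strain and lower the barrier slightly. It noted that the flexible ring let N2 pyramidalise at the transition state, and it found no polar group placed to help the twisted form, though folding of the side chain in the gas phase could shift things a little. With nothing around the molecule to support the polar planar form, it put the barrier below the usual values for such amides. At the saddle point it took the donation into the carbonyl to be gone, so C4-N2 should stretch toward a plain single bond to a pyramidal nitrogen.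

Now the calculation. OrbMol v2 was trained to match ωB97M-V with def2-TZVPD. I take the energies first. Energies are gas-phase electronic energy, measured from the starting minimum. I find a climb of 16.3 kcal/mol to the saddle point. A single starting conformer underlies the barrier. The end lies at 0.6 kcal/mol against the start, which counts as level. On the barrier the forecaster offered 16.5 kcal/mol, which is 0.2 kcal/mol too high.

I turn to the bond lengths. C4-N2 goes from 1.36 Å through 1.44 Å at the top of the barrier to 1.37 Å. For the axis at the saddle point the guess, 1.44 Å, equals what was computed. C4-O7 stands at 1.20 Å at the top of the barrier, against 1.23 Å in the starting form and 1.22 Å in the final form. C4-C3 moves from 1.52 Å in the starting form to 1.51 Å at the top of the barrier and to 1.52 Å in the final form.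

I follow the turn through the dihedral angles. The dihedral angle O7-C4-N2-C1 is about 5° in the starting form, 64° at the top of the barrier and about -175° in the final form. In the starting form the dihedral angle O7-C4-N2-C5 is about 170°, at the top of the barrier -68°, in the final form about -5°. C1 and C5 trade places: C1 is on the side of O7 in the starting form, C5 in the final form. At the top of the barrier C1 and C5 straddle the carbonyl plane and lean toward O7. Then I check the ring nitrogen. In the starting form the total of the bond angles around N2 is 358°, at the top of the barrier about 340°, in the final form 359°. Only one of the two paths over the top was calculated. Last, I look along the acyl arm. The group joined through C3-C4 turns as well. The torsion C6-C3-C4-O7 reads 24° at the top of the barrier, against about 85° in the starting form and about 20° in the final form.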